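`COC(=O)O[C:8]1=[C:5](F)[C:3](=[O:6])[C:1](=[O:2])[O:4]1`

Two bonds have to break, O4-C1 and C1-C3, and no new bond forms: `COC(=O)O[C:8]1=[C:5](F)[C:3](=[O:6])[C:1](=[O:2])[O:4]1>>COC(=O)O[C:8]([C:5](F)=[C:3]=[O:6])=[O:4].[C-:1]#[O+:2]`. The step drawn here, read from left to right, is a loss of carbon monoxide from a furan-2,3-dione to an alpha-oxoketene.

The reactant holds a five-membered ring. Going round it from O4, one meets C1, C3, C5 and C8, and C8 closes back onto O4. C5 and C8 share the double bond of the ring. C1 carries O2 and C3 carries O6, each as a carbonyl oxygen. C5 bears the fluorine, and C8 bears the carbonate group through its oxygen. C1 is the atom common to both breaking bonds. The fluorine on C5 and the carbonate group on C8 take no part in the bonds that break.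

On the product side the ring has gone. C1 and O2 stand apart as carbon monoxide. What is left of the ring is the chain of O4, C8, C5, C3 and O6. In this open chain, C8 keeps the carbonate group and holds O4 as a carbonyl oxygen. C5 with its fluorine links C8 to C3, and C3 stays bound to O6. As drawn, O4-C8 rises to a double bond, C3-C5 rises to a double bond, C1-O2 rises to a triple bond and C5-C8 drops to a single bond.

For what the calculation says along the path, the level is B3LYP-D3(BJ)/def2-SVP in the gas phase, the energies are given in electronic energy and a barrier is counted from the minimum at the reactant end of the path, unless something else is named. Here the bond orders are of Wiberg's kind, in the IAO basis.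

Do O4-C1 and C1-C3 break together, or one after the other? Along the path O4-C1 changes before C1-C3. O4-C1 is half changed at 18% of the stretch of the path in which the bonds change, and C1-C3 is half changed at 51% of that stretch.

Take O4-C1 and C1-C3 once more: the point at 51% of the stretch of the path in which the bonds change has an electronic energy at B3LYP-D3(BJ)/def2-SVP in the gas phase of 22.0 kcal/mol above the minimum at the reactant end of the path, with 2.21 Å for O4-C1 (bond order 0.16), 1.98 Å for C1-C3 (0.43).

Where does the transition state lie? The transition state lies at 53% of the stretch of the path in which the bonds change.

How far have the bond changes come there? Judged by how far the bond changes have come at the transition state, 70% on average (under 40% early, over 60% late), the transition state is late; the per cent of the stretch says where it lies on the way, which is another measure.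

Which of the two bonds has come further at that point? At the transition state, C1-C3 is less advanced than O4-C1.

How high does the path reach? The calculation gives a barrier of 22.1 kcal/mol in electronic energy above the minimum at the reactant end of the path at B3LYP-D3(BJ)/def2-SVP in the gas phase. Beside it stands a barrier of 21.2 kcal/mol in electronic energy above the minimum at the reactant end of the path at ωB97M-V/def2-TZVP//B3LYP-D3(BJ)/def2-SVP in the gas phase.

Next come C1 and its two bonds: the point at 74% of the stretch of the path in which the bonds change has an electronic energy at B3LYP-D3(BJ)/def2-SVP in the gas phase of 20.7 kcal/mol above the minimum at the reactant end of the path, with 2.41 Å for O4-C1 (bond order 0.08), 2.36 Å for C1-C3 (0.16). The path goes on beyond the point at 74% of that stretch: the energy there is still 7.2 kcal/mol above the minimum at the product end of the path. The step has a reaction energy that comes to 13.5 kcal/mol in electronic energy between the minima at the two ends of the path at B3LYP-D3(BJ)/def2-SVP in the gas phase.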